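Question: which bonds does the step `CC(C)(C)O/[C:7]([C:6](C)=[O:1])=[C:5](\C)[CH3:4]>>CC(C)(C)O/[C:7](=[C:6](\C)[OH:1])[C:5](C)=[CH2:4]` change, and what is its reaction energy? At the carbonyl end of the reactant, O1 is double-bonded to C6, and a methyl group sits on C6. At the other end, C4 is a methyl carbon on C5, and H4 is one of its three hydrogens. A second methyl group sits on C5, and the tert-butoxy group sits on C7, the carbon between C5 and C6.

The step drawn here, read from left to right, is a [1,5] sigmatropic shift of hydrogen from a methyl group, cis to the carbonyl group, to the oxygen of an enone or enal, giving a dienol.

The reactant is an enone, with the C5-C7 double bond next to the C6-O1 carbonyl group. The product is a dienol and an isomer of the reactant, with a hydroxyl group on C6 and a methylene end at C4. New on the product side is the H4-O1 bond, and O1 is now the oxygen of the hydroxyl group. Gone is the H4-C4 bond, and C4 now carries two hydrogens. C4-C5 rises to a double bond. C5-C7 drops to a single bond. C7-C6 rises to a double bond. C6-O1 drops to a single bond. The hydroxyl group and the tert-butoxy group of the product stand at the two ends of C7-C6, and the second methyl group stands on C5, beside the methylene end.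

The two reaction energies told here are taken between the reactant and the product, each at its lowest located minimum, as the product side's energy less the reactant side's; in this class one molecule becomes another; energies, geometries and harmonic frequencies alike come from B3LYP-D3(BJ)/def2-SVP, gas phase. This step's reaction energy: 11.9 kcal/mol in electronic energy, 12.5 kcal/mol with zero-point energy; the correction is +0.6 kcal/mol. Zero-point energy is what vibrations hold even at absolute zero; no molecule is gained or lost here, so the correction reflects stiffer or softer vibrations, not more or fewer of them. Over 14,077 computed steps of every class in which one molecule becomes another (up to 26 non-hydrogen atoms), 0.0 kcal/mol is the median correction, and from -0.9 kcal/mol to +1.8 kcal/mol lie four in five; so a step of no known class is estimated by its electronic reaction energy unchanged, with 1.8 kcal/mol as the margin. In this one class 153 steps are counted: median correction +0.8 kcal/mol, four fifths of them between +0.5 kcal/mol and +1.0 kcal/mol; this step's own correction lies inside that range. To estimate the reaction energy with zero-point energy of a further step of this class, add 0.8 kcal/mol to its electronic reaction energy and allow 0.3 kcal/mol (how far that range reaches from its median); it is the correction's spread that the margin measures: how accurate the reaction energy is at this level is another matter. Worked on this step, the rule by the count of molecules keeps 11.9 kcal/mol; computed: 12.5 kcal/mol; 0.6 kcal/mol apart, inside the count's margin of 1.8 kcal/mol. With the class known, 11.9 kcal/mol plus 0.8 kcal/mol comes to 12.7 kcal/mol, which leaves 0.2 kcal/mol to the computed 12.5 kcal/mol, inside the class's margin of 0.3 kcal/mol; on this step the class's rule is the closer of the two.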